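`FC(F)(F)O[C@H:1]1[CH2:7][C:9](c2ccccc2)=[N:6]1>>FC(F)(F)O/[CH:1]=[N:6]/[C:9](c1ccccc1)=[CH2:7]`

`CCC(=O)[C@@H:1]1[CH2:7][C:9](c2ccccc2)=[N:6]1>>CCC(=O)/[CH:1]=[N:6]/[C:9](c1ccccc1)=[CH2:7]`

Each of the two reactions drawn here, read from left to right, is a four-electron ring opening of a 1-azetine.

Both reactions share the same ring and the same phenyl group, and the same bonds change in each. Each starting molecule is a four-membered ring of three carbons and one nitrogen, with a carbon-nitrogen double bond inside the ring and a phenyl group on the carbon of that double bond. In the labels, C9 is that carbon, double-bonded to N6. C7 is the ring methylene between C9 and C1, and C1 is the ring carbon bonded to N6, carrying one hydrogen and one further group.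

C7-C1 is the one bond that breaks, and this opens the ring. C7-C9 rises to a double bond, N6-C1 rises to a double bond, and C9-N6 drops to a single bond. The phenyl group stays on C9.

One group is changed. The trifluoromethoxy member has a trifluoromethoxy group on C1, bound through its oxygen. The propanoyl member has a propanoyl group on C1, bound through its carbonyl carbon. Either way, the group sits directly on a reacting atom: C1 is one end of the breaking bond C7-C1 and one end of N6-C1.

The product of each member is an open chain, running from the methylene end C7 through C9 and N6 to C1, which still carries its hydrogen and its trifluoromethoxy or propanoyl group.

The numbers compared are barriers at B3LYP-D3(BJ)/def2-SVP in the gas phase; at 1.0 kcal/mol or less a gap counts as too close to call; one set of geometries, from B3LYP-D3(BJ)/def2-SVP, serves both kinds of energy, and the harmonic frequencies come from there too; a barrier means, for both members, the height above the reactant at its lowest located minimum; a free energy here means 298.15 K and an ideal gas at 1 atm for every molecule. The trifluoromethoxy member's barrier stands at 27.1 kcal/mol and the propanoyl member's at 32.1 kcal/mol in electronic energy; the trifluoromethoxy member's is the lower by 5.0 kcal/mol. The barriers in free energy are 26.3 kcal/mol for the trifluoromethoxy member and 30.6 kcal/mol for the propanoyl member; the trifluoromethoxy member's is the lower by 4.3 kcal/mol. The barriers move by -0.8 kcal/mol for the trifluoromethoxy member and by -1.5 kcal/mol for the propanoyl member between electronic energy and free energy: the gap (the propanoyl member's barrier less the trifluoromethoxy member's) goes from +5.0 kcal/mol to +4.3 kcal/mol and so moves by 0.7 kcal/mol. With 399 pairs of 336 reactions of this class counted, a single barrier moves by a median of 1.6 kcal/mol, the gap of a pair by a median of 0.3 kcal/mol, signs left aside; eight of ten gaps stay within 0.7 kcal/mol; 266 of the pairs have a gap that is called in electronic energy: in free energy the order is kept in 251 of these, turned round in none and too close to call in 15; this pair is among those counted. When a further pair of the class is taken up, take the gap in electronic energy as the estimate of the gap in free energy, usually to within 0.7 kcal/mol; against a gap's 0.3 kcal/mol, a barrier's own median move is 1.6 kcal/mol: twice as much or more; these numbers are on the change of the kind of energy alone, not on how true the harmonic treatment is. This pair's own move of the gap, 0.7 kcal/mol, lies within the 0.7 kcal/mol that covers eight cases of ten; the trifluoromethoxy member has the lower barrier in electronic energy and in free energy alike: the order holds.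

How often such an estimate holds was counted on some computed cases of the class; for further cases it may hold less often.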